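`O=[c:5]1[o:6][c:7](-c2ccco2)[n:4][s:8]1>>O=[C:5]=[O:6].c1coc([C:7]#[N+:4][S-:8])c1`

`O=[c:5]1[o:6][c:7](-c2ccc(Cl)cc2)[n:4][s:8]1>>O=[C:5]=[O:6].Clc1ccc([C:7]#[N+:4][S-:8])cc1`

The pair shown is made of two reactions of a single class: each time, from left to right as drawn, a loss of carbon dioxide from a 1,3,4-oxathiazol-2-one to a nitrile sulfide.

Each left-hand side holds one molecule built on the same five-membered ring, and each right-hand side holds two molecules. The ring consists of C5, O6, C7, N4 and S8, with a carbonyl oxygen on C5 and the varied group on C7. The right-hand side holds carbon dioxide, made up of C5, O6 and the carbonyl oxygen, and a nitrile sulfide, an open chain of C7, N4 and S8 with a formal positive charge on N4 and a formal negative charge on S8. In both reactions, C7-O6 and S8-C5 are gone on the right-hand side, and no pair of atoms is newly joined there. C5-O6 rises to a double bond, and C7-N4 rises to a triple bond. The members differ in one group: a 2-furyl group in the 2-furyl member, a 4-chlorophenyl group in the 4-chlorophenyl member. On both sides of each reaction, that group is bonded directly to C7, an atom whose bonds change. The chlorine atom of the 4-chlorophenyl group lies further off, on the ring carbon opposite the one bonded to C7.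

Either member's reaction energy is a difference between the separate, relaxed molecules of the two sides: right-hand side less left-hand side; lower means more negative or less positive, and a lower member is named only where the two differ by more than 1.0 kcal/mol; the four numbers rest on the structures optimised at B3LYP-D3(BJ)/def2-SVP; neither the kind of energy nor the medium changes: each number is an electronic reaction energy in the gas phase.

The 2-furyl member's reaction energy at B3LYP-D3(BJ)/def2-SVP amounts to 13.2 kcal/mol, the 4-chlorophenyl member's to 14.8 kcal/mol: the 2-furyl member is lower in reaction energy by 1.6 kcal/mol.

At ωB97M-V/def2-TZVP, 21.8 kcal/mol is computed as the reaction energy of the 2-furyl member, 22.3 kcal/mol as that of the 4-chlorophenyl member; with a difference of 0.5 kcal/mol no lower member is named.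

The 4-chlorophenyl member's reaction energy less the 2-furyl member's equals the energy of an exchange on paper, in which the 4-chlorophenyl member's reaction runs forwards and the 2-furyl member's backwards.

Between B3LYP-D3(BJ)/def2-SVP and ωB97M-V/def2-TZVP the shifts in reaction energy are +8.6 kcal/mol for the 2-furyl member, +7.5 kcal/mol for the 4-chlorophenyl member; the difference between the two changes by 1.1 kcal/mol, from +1.6 kcal/mol to +0.5 kcal/mol.

In this class, where 189 pairs of 157 reactions are counted, the median shift of a reaction energy is 7.4 kcal/mol in size, the median change of a difference 0.3 kcal/mol; eight in ten differences change by 0.7 kcal/mol or less; for the 50 pairs that can be ranked at B3LYP-D3(BJ)/def2-SVP, the ranking at ωB97M-V/def2-TZVP is the same in 40, reversed in none and too close to call in 10; the pairs counted for the class include this pair.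

On a further pair from this class, the difference at ωB97M-V/def2-TZVP can be put equal to the one at B3LYP-D3(BJ)/def2-SVP, a rule that is off by 0.7 kcal/mol or less eight times out of ten; the lower member stays the lower in 40 of 50 pairs that can be ranked; one reaction energy alone shifts by 7.4 kcal/mol in the median, at least double the 0.3 kcal/mol of a difference; the 0.7 kcal/mol reflects how the differences scatter, not how accurate either level is.

In this pair the difference changes by 1.1 kcal/mol, outside the rule's 0.7 kcal/mol; the ranking that can be given at B3LYP-D3(BJ)/def2-SVP, with the 2-furyl member lower, is too close to call at ωB97M-V/def2-TZVP.

How often such an estimate holds was counted on some computed cases of the class; for further cases it may hold less often.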